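What did the forecaster have to go on, and what was out of its reach? It saw the two drawn molecules, the list of bonds that change, the level and the medium; it saw no number from the calculation. To fix the names: partner A is `[CH2:6]=[CH:7]/[CH:5]=[CH:4]/F`, which bears C4, C5, C6 and C7, and partner B is `[CH2:3]=[C:9](F)C(=O)OC`, which bears C3 and C9. As drawn, C4 carries a fluorine and C6 is a bare methylene end. On the other molecule, C9 carries both a fluorine and the ester group, and C3 is again a methylene end. C6-C3 forms and C4-C9 forms, so a cyclohexene ring closes.

The forecaster reasoned that the ester group polarises the double bond of the acrylate, so that C3 should reach toward the four-carbon chain more readily than C9. It thought the fluorine on C4 would make that end a poorer nucleophile than C6. Both arguments were expected to point the same way: the contact between the two methylene ends should be short at the saddle point, while the contact between the two substituted carbons should still be long. For the barrier, the forecaster argued that joining two molecules into one would cost entropy, and that the two fluorines would dull the electronic matching. From the long contacts and the double bonds it pictured as still largely intact, the forecaster concluded that the saddle point should lie early.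

Which of these can be checked, and against what? Geometry is the place to begin. The optimised saddle point, a ring of six reacting atoms in the endo arrangement with the ester carbonyl s-cis to the reacting double bond beside it, has C6-C3 at 2.05 Å at the transition state. On that distance, the forecast of 2.12 Å for C6-C3 came out 0.07 Å too long, which counts as a hit. What of the other contact? The same structure shows C4-C9 at 2.50 Å. The forecast of 2.48 Å for C4-C9 came out 0.02 Å too short, which counts as a hit.

A length alone does not tell how much bonding is present, and for that a definition is needed: by bond order is meant the Wiberg bond order in the IAO basis, by charge the IAO charge, at B3LYP-D3(BJ)/def2-SVP. With it, the calculation finds that C6-C3 has covered 47% of the way to its product bond order at the transition state, and that C4-C9 has covered 22% of the way to its product bond order. Across the pair, the two forming bonds have made 35% of their change in bond order on average. As to where on the path the saddle point lies, the blind forecast that the transition state would be early holds: the transition state is early.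

How high is the climb? Before any energy can be read, its convention has to be known: unless something else is named, an energy here is a free energy (low modes after Grimme, 1 M) at ωB97X-D/def2-TZVP on geometries from B3LYP-D3(BJ)/def2-SVP in the gas phase, and a barrier is counted from the separated molecules. Counted in this way, the step has a barrier in free energy (low modes after Grimme, 1 M) above the separated molecules at ωB97X-D/def2-TZVP//B3LYP-D3(BJ)/def2-SVP in the gas phase that comes to 33.3 kcal/mol. Against this value, the blind forecast of 29.5 kcal/mol for the barrier in free energy (low modes after Grimme, 1 M) above the separated molecules at ωB97X-D/def2-TZVP//B3LYP-D3(BJ)/def2-SVP in the gas phase came out 3.8 kcal/mol too low.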